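How close can someone come to this transition state by looking only at the drawing?

Start with what the forecaster could see, and what not. It saw the two structures, the bonds that change and the setting of the calculation, and it saw no number from that calculation. The reaction as drawn is `C=CC[N+:9](=[CH2:5])[O-:4].CC(=O)N(C)[CH:7]=[CH2:8]>>C=CC[N:9]1[CH2:5][C@H:7](N(C)C(C)=O)[CH2:8][O:4]1`. As drawn, from left to right, this step is a 1,3-dipolar cycloaddition of a nitrone to an alkene. Partner A is `C=CC[N+:9](=[CH2:5])[O-:4]`, which bears O4, C5 and N9, and partner B is `[CH2:8]=[CH:7]N(C)C(C)=O`, which bears C7 and C8.

Read the structures first, as anyone can. In partner A, the methylene carbon C5 is doubly bonded to N9, and N9 also carries the allyl group and O4. The formal charges are plus on N9 and minus on O4. In partner B, C7 carries the nitrogen of the amide group, and C8 is the methylene end of the double bond. Two bonds form, C5-C7 and O4-C8. The double bonds C5-N9 and C7-C8 drop to single bonds. The product holds a five-membered ring of N9, C5, C7, C8 and O4. The transition state in question is the exo one, with a ring of five reacting atoms.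

Now the forecaster's reasoning. The forecaster reasoned that the amide nitrogen would push electron density onto C8. It reasoned that C5 should be the electrophilic end of partner A and O4 the nucleophilic end. The forecaster judged the pairing of O4 with C8 to be mismatched, and it expected a barrier above that of an ideally polarized pairing. The forecaster thought that a small partner A and a conjugated partner B would hold that barrier down. On the geometry, C5-C7 was expected to be slightly the longer new bond, since it would form at the carbon bearing the amide group. O4-C8 should be a little shorter, since it would form at the accessible methylene end. The forecaster concluded that both distances would stay above their final values, and that the transition state would be early.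

Take the carbon-carbon bond of the new ring. The optimised saddle point has C5-C7 at 2.13 Å at the transition state, set against C5-C7 at 1.56 Å at the product end of the path. The blind forecast of 2.25 Å for C5-C7 at the transition state was 0.12 Å too long, which counts as a hit.

Then the bond to oxygen. In the calculation the structure has O4-C8 at 2.03 Å, set against O4-C8 at 1.43 Å at the product end of the path. The blind forecast of 2.08 Å for O4-C8 at the transition state was 0.05 Å too long, which counts as a hit.

Lengths are one measure of the saddle point, and a second comes in now: by bond order is meant the Wiberg bond order in the IAO basis, at B3LYP-D3(BJ)/def2-SVP. The calculation finds C5-C7 with a bond order of 0.43 at the transition state and O4-C8 with a bond order of 0.41. Alongside these stand C5-N9 with a bond order of 1.33, C7-C8 with a bond order of 1.44 and N9-O4 with a bond order of 1.20. C5-C7 stands at 45% of its change in bond order, and O4-C8 stands at 43% of its change in bond order. The two forming bonds have made 44% of their change in bond order on average. The blind forecast that the transition state would be early does not hold: the saddle point is central. At the transition state, C5-C7 and O4-C8 are about equally far along, with a synchronicity of 0.98 at the transition state. Along the path the bonds change in one stage.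

That leaves the energy, the question the forecaster took up first. The level is ωB97M-V/def2-TZVP//B3LYP-D3(BJ)/def2-SVP in the gas phase, the energies are given in electronic energy and a barrier is counted from the complex of the two partners, unless something else is named. The path as a whole carries a -23.3 kcal/mol reaction energy in electronic energy between the minima at the two ends of the path at ωB97M-V/def2-TZVP//B3LYP-D3(BJ)/def2-SVP in the gas phase. On the frontier orbitals of the two partners, the gap from the HOMO of partner A to the LUMO of partner B at B3LYP-D3(BJ)/def2-SVP, 5.9 eV, is larger than the gap from the HOMO of partner B to the LUMO of partner A at B3LYP-D3(BJ)/def2-SVP, 5.4 eV. To reach the saddle point each partner has to change shape, and the electronic distortion energy of partner B at B3LYP-D3(BJ)/def2-SVP in the gas phase, 12.0 kcal/mol, is smaller than that of partner A, 18.5 kcal/mol. The 18.5 kcal/mol of electronic energy to distort partner A, the 12.0 kcal/mol of electronic energy to distort partner B and the electronic interaction energy of -18.0 kcal/mol between them add up to the barrier of 12.5 kcal/mol in electronic energy above the separated molecules at B3LYP-D3(BJ)/def2-SVP in the gas phase. Finally, the figure for the climb itself is a barrier of 21.5 kcal/mol in electronic energy above the complex of the two partners at ωB97M-V/def2-TZVP//B3LYP-D3(BJ)/def2-SVP in the gas phase. The blind forecast of 16.0 kcal/mol for the barrier in electronic energy above the complex of the two partners at ωB97M-V/def2-TZVP//B3LYP-D3(BJ)/def2-SVP in the gas phase was 5.5 kcal/mol too low.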